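On the board we have one drawing, and we start from it: `CO[C:3](=[CH2:6])/[CH:2]=[CH:4]/COC/[CH:5]=[CH:7]/OC>>CO[C:3]1=[CH:2][C@@H:4]2COC[C@H:5]2[C@H:7](OC)[CH2:6]1`. The forecaster's first thought on seeing these structures was that the tether should hold the reacting ends close. As drawn, from left to right, this step is an intramolecular Diels-Alder reaction.

Let us walk along the atoms with a marker before anything else. C6 is a terminal methylene carbon, double-bonded to C3. C3 carries a methoxy group and is joined to C2. C2 is double-bonded to C4, so the conjugated chain runs C6, C3, C2, C4. From C4 a tether of three atoms, a carbon, an oxygen and a carbon, leads to C5. C5 is double-bonded to C7, and C7 carries the other methoxy group. Two bonds form: C6-C7 and C4-C5. The drawn product has a six-membered ring of C2, C3, C4, C5, C6 and C7. Through the tether it also has a five-membered ring that holds the oxygen, and the two rings share C4-C5. C3-C2 rises to a double bond. C6-C3, C2-C4 and C7-C5 each drop to a single bond.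

From the structures alone, how high should the climb be? The forecaster judged both partners to be electron-rich enol ethers. It reasoned that neither pairing of demand would be favorable. It expected a barrier somewhat above that of a matched donor-acceptor pair. The forecaster reasoned that the tether would help and that the barrier should be mostly the intrinsic cost of making the two bonds plus some price for bending the short tether.

What about the lengths at the saddle point? The forecaster expected C4-C5 to be the shorter and more advanced bond, with the tether forcing those atoms together. It reasoned that the methoxy group on C7 would stabilize positive character there. It expected the C6-C7 end to lag and to stay distinctly longer.

And the look of the transition state? The forecaster pictured the diene geometry as intermediate between reactant and product. It concluded that the position should be central, neither early nor late.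

Now we turn to the calculation and take the questions in the same sequence. Before any energy goes on the board we fix the convention: barriers are counted from the minimum at the reactant end of the path; unless something else is named they are given in enthalpy, in the gas phase, at ωB97M-V/def2-TZVP//B3LYP-D3(BJ)/def2-SVP. For this step the calculation gives a barrier in enthalpy above the minimum at the reactant end of the path at ωB97M-V/def2-TZVP//B3LYP-D3(BJ)/def2-SVP in the gas phase that comes to 33.1 kcal/mol. The blind forecast of 25.0 kcal/mol for the barrier in enthalpy above the minimum at the reactant end of the path at ωB97M-V/def2-TZVP//B3LYP-D3(BJ)/def2-SVP in the gas phase lies 8.1 kcal/mol under the calculated value. Across the full step we then write down a reaction energy in enthalpy between the minima at the two ends of the path at ωB97M-V/def2-TZVP//B3LYP-D3(BJ)/def2-SVP in the gas phase that comes to -27.0 kcal/mol.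

Let us look at the saddle point itself, which carries a single imaginary frequency of 516i cm-1. C6-C7 makes up 56% of the stretching of the two forming bonds in the imaginary mode, and C4-C5 makes up 44% of the stretching of the two forming bonds in the imaginary mode. Along the path the bonds change in one stage.

We go through the new bonds one by one. The optimised structure has a C6-C7 distance of 2.31 Å at the transition state. The forecast of 2.65 Å for C6-C7 is 0.34 Å longer than the calculated value. On the tethered side the same structure has a C4-C5 distance of 2.10 Å. The forecast of 2.25 Å for C4-C5 is 0.15 Å longer than the calculated value and counts as a hit. Side by side on the board, C4-C5 at the transition state, 2.10 Å, is shorter than C6-C7, 2.31 Å. For scale we add a C6-C7 distance of 1.55 Å at the product end of the path and a C4-C5 distance of 1.53 Å.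

That leaves the question of how far each bond has come, and we need our terms for it: bond orders are Wiberg bond orders in the IAO basis and charges are IAO charges, at B3LYP-D3(BJ)/def2-SVP. For the two new bonds we find C6-C7 with a bond order of 0.35 at the transition state and C4-C5 with a bond order of 0.41. Along the old chain we find C3-C2 with a bond order of 1.32, C6-C3 with a bond order of 1.44 and C2-C4 with a bond order of 1.44. On the other partner we find C7-C5 with a bond order of 1.39. C6-C7 stands at 35% of its change in bond order, and C4-C5 stands at 42% of its change in bond order. On average the two forming bonds stand at 39% of their change in bond order, and the structure has a synchronicity of 0.91 at the transition state. The blind forecast that the transition state would be central does not hold: this is an early transition state.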